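Study notes, structures first: `c1ccccc1-c1ccc(NC(c2oc(N([C:5]([O:9][C:8](C)([CH3:4])C)=[O:3])c3ccccc3F)nn2)=O)cc1>>[C:8](C)(C)=[CH2:4].[O:9]=[C:5]([OH:3])N(c1nnc(o1)C(=O)Nc1ccc(cc1)-c1ccccc1)c1ccccc1F`

On seeing these structures, the forecaster thought of a concerted cyclic elimination. The drawing shows a loss of isobutene from a tert-butyl carbamate.

Reading the drawing: C8 carries two methyl groups, the methyl carbon C4 and O9, and C5 carries O9, O3 and the nitrogen. O3-H4 forms, while C8-O9 and C4-H4 break. In the product C5 has a double bond to O9 and a single bond to O3, and C8-C4 becomes double.

The forecaster reasoned that cleavage of the bond from the tertiary carbon to the alkoxy oxygen would run ahead of proton transfer. It pictured a transition state close to a tert-butyl cation paired with a carbamate anion. It reasoned that the three alkyl substituents on C8 would stabilise the developing positive charge. The forecaster argued that the oxadiazole and fluorophenyl rings would draw the nitrogen lone pair away from the carbonyl. That should make the carbamate a better leaving group, and the forecaster judged that it would slightly reduce the basicity of O3. The net effect should be a modest reduction of the barrier relative to a simple alkyl carbamate or tert-butyl ester. The forecaster reasoned that the gas phase would offer nothing to stabilise the charge separation. It reasoned that rotations frozen in the cyclic transition state would be largely offset by the loosening of the breaking bond. The forecaster concluded that the free energy barrier should sit close to the enthalpy barrier. The forecaster expected a strong stretch of C8-O9 from the ion-pair character. The forecaster reasoned that a good leaving group would leave the proton transfer only partly complete.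

Energies and coordinates rest on a neural network potential, OrbMol v2. The potential approximates ωB97M-V/def2-TZVPD. The electronic energies were corrected by a small network taught on similar steps at the potential's target DFT level. Numbers mean gas-phase free energy (low modes treated after Grimme, at 298 K and 1 atm), counted from the reactant-side minimum.

This step carries a 33.7 kcal/mol barrier. The blind guess of 35.0 kcal/mol for the barrier turned out 1.3 kcal/mol too high. Next comes a reaction energy of 10.0 kcal/mol from the first minimum to the last, where the products lie together as one complex. The barrier is that of one initial conformer.

Now the bonds themselves. Bond orders are Wiberg's, computed with GFN2-xTB. Around H4 the calculation shows an O3-H4 bond order of 0.27 at the saddle point and a C4-H4 bond order of 0.54. Between the tertiary carbon and its oxygen stands a C8-O9 bond order of 0.13. At C5 the two oxygens show a C5-O3 bond order of 1.38 and an O9-C5 bond order of 1.52, and the two carbons of the forming alkene show a C8-C4 bond order of 1.39.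

On to lengths. For the methyl hydrogen, the optimised structures have C4-H4 of length 1.09 Å at the reactant end and C4-H4 at 1.25 Å in the transition state. The tertiary carbon and O9 stand at C8-O9 at 1.47 Å at the reactant end and C8-O9 at 2.30 Å in the transition state. The guess of 2.35 Å for C8-O9 was 0.05 Å too long. Turning to the oxygen that receives H4, the computed structures give O3-H4 at 0.98 Å at the product end of the path and O3-H4 at 1.42 Å at the saddle point. The guess of 1.35 Å for O3-H4 lay 0.07 Å too short. The thermal terms stem from the potential without the correction.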